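Take the bonds that have to be broken and made, and read them off the labels in the drawing: `CCOC(=O)[C:4]1=[CH:5][C@H:3]2[CH2:7][CH2:9][C@@H:8]1[C:2](C#N)=[C:11]2C#N>>CCOC(=O)[c:4]1[cH:5][cH:3][c:11](C#N)[c:2](C#N)[cH:8]1.[CH2:7]=[CH2:9]`. The step drawn here, read from left to right, is a retro-Diels-Alder loss of an alkene from a bicyclooctadiene to an arene.

Which bonds are gone on the product side? Two of them: C3-C7 breaks and C8-C9 breaks. Now you ask which bonds are new, and you look at C7 and C9. C7-C9, a single bond in the reactant, rises to a double bond, and those two carbons make up the ethene on the right of the arrow. What happens around the remaining atoms? C3-C5, C3-C11, C4-C8 and C8-C2 are drawn single in the reactant, and each gains double-bond character in the arene. C5-C4 and C2-C11 are the drawn double bonds of the reactant, and on the product side they are ring bonds of the arene.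

What are the molecules themselves? On the left you have one bicyclic molecule, with C3 and C8 as its bridgeheads and three two-carbon bridges spanning them. On the right you have two molecules: ethene and a benzene ring with three substituents. And what sits at the reacting atoms? C3 and C8 each carry one hydrogen and are drawn as stereocentres, while C7 and C9 are methylene carbons. Where are the substituents? An ethyl ester group sits on C4, and C2 and C11 each bear a cyano group.

The geometries, the harmonic frequencies and the energies all come from one level, B3LYP-D3(BJ)/def2-SVP in the gas phase; in this class one molecule becomes two; each reaction energy is the difference between the separate, relaxed molecules of the two sides: what the product side has, less what the reactant side has; 298.15 K, every species an ideal gas at 1 atm. For this step the calculation gives a reaction energy of 5.0 kcal/mol in electronic energy and of -11.6 kcal/mol in free energy: its correction is -16.6 kcal/mol. One molecule ends as two, so vibration has turned into free motion: the entropy term alone comes to -13.2 kcal/mol; beside the entropy term stands -3.4 kcal/mol of zero-point energy and thermal enthalpy. Across all classes, over 8,144 computed steps in which one molecule becomes two (none larger than 24 non-hydrogen atoms), the middle one of the corrections is -15.1 kcal/mol; four in five stay between -17.1 kcal/mol and -13.3 kcal/mol; a step of an unknown class can go by this: take 15.1 kcal/mol off its electronic reaction energy, give or take 2.0 kcal/mol. The margin is too narrow for some kinds of splitting, though, which take off about 18 kcal/mol. For the 149 steps counted in this class alone the correction has a median of -16.5 kcal/mol and spans -17.0 kcal/mol to -15.8 kcal/mol in four cases of five; this step's own correction lies inside that range. For a further step of the class: take 16.5 kcal/mol off its electronic reaction energy to obtain the one in free energy; margin 0.7 kcal/mol, that range's farthest reach from its median; neither margin says how accurate a reaction energy is at this level: each measures the spread of the correction. For this step the count of molecules alone leads to -10.1 kcal/mol, the calculation to -11.6 kcal/mol: a gap of 1.5 kcal/mol, inside the count's margin of 2.0 kcal/mol. With the class's median instead, 5.0 kcal/mol less 16.5 kcal/mol makes -11.5 kcal/mol, 0.1 kcal/mol away from the computed -11.6 kcal/mol, inside the class's margin of 0.7 kcal/mol; of the two the class's rule lands nearer.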